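Here is my step: `c1[c:4]([C@@H:3]2CCCN2C)cc2c(nccc2)c1.O=C1c2ccccc2C(=O)[N:1]1[O:7]>>c1c2c(c[c:4](c1)[C:3]1CCCN1C)cccn2.C1(=O)[N:1]([OH:7])C(=O)c2ccccc12`.

The forecaster thought of the oxyl oxygen as an electrophilic radical that would remove H3 from C3. I write its reasoning down one link at a time. The forecaster reasoned that the carbon radical left at C3 would be stabilised in two ways. The nitrogen lone pair should donate into the half-filled orbital, and the aromatic ring should delocalise the spin. The forecaster concluded that the C3-H3 bond should be notably weak. The forecaster judged the new oxygen-hydrogen bond of the hydroxy imide to be relatively strong. It reasoned that the oxyl was poorly stabilised and carried two electron-withdrawing carbonyl groups. The forecaster expected a moderately exothermic step.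

Next comes polarity. The forecaster expected charge transfer from the electron-rich amine fragment to the electron-poor oxyl at the transition state. That transfer should give C3 some iminium character. Both points should pull the barrier down. The forecaster expected some cost from distorting the ring systems to bring O7 to H3. It reasoned that entropy would cost little. The loss of the stretching zero-point energy should lower the barrier further. Tightening of soft modes should add some back. From all this the forecaster inferred one figure for the free energy barrier.

That closes the energy. Now the geometry. The forecaster expected a slightly early structure for a downhill step. It reasoned that a transfer between carbon and oxygen should remain fairly central. It guessed that C3-H3 would stretch and that H3-O7 would be slightly longer than C3-H3 at the saddle point.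

I have the reasoning. Now I name the step.

The drawing shows a hydrogen atom transfer to the phthalimide N-oxyl radical.

I turn to the calculation.

A neural network potential named OrbMol v2 provided coordinates and energies. The potential stands in for ωB97M-V/def2-TZVPD. Every electronic energy holds a correction from a small network trained on related steps at the potential's target DFT level.

One convention comes with it: numbers mean gas-phase free energy (1 atm, 298 K, low modes treated after Grimme), measured from the complex of the two partners.

For this transfer the computation gives an activation barrier of 13.7 kcal/mol. The blind guess of 7.0 kcal/mol for the barrier ended up 6.7 kcal/mol too low. One conformer and arrangement of the partners was followed, and a lower one may exist.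

For the step as a whole I note an energy of reaction of -7.2 kcal/mol between the path's two minima, with the products together as one complex.

I commit to the bonds now, beginning with the two beside the moving hydrogen. The oxyl side shows N1-O7 measuring 1.25 Å at the path's start, an N1-O7 distance of 1.31 Å in the transition state and an N1-O7 distance of 1.36 Å at the product end. The carbon side shows a C3-C4 separation of 1.51 Å at the path's reactant end, a C3-C4 distance of 1.50 Å in the transition state and a C3-C4 distance of 1.40 Å at the path's product end.

Now the bond that breaks. The optimised structures have C3-H3 of length 1.10 Å at the reactant end of the path and a C3-H3 distance of 1.23 Å at the saddle. The guess of 1.25 Å for C3-H3 lay 0.02 Å too long.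

One bond remains, the one that forms. Here I find H3-O7 measuring 0.99 Å at the path's end and an H3-O7 distance of 1.40 Å at the transition state. The forecast of 1.30 Å for H3-O7 lay 0.10 Å too short. The drawing leaves out a hydrogen bond from the former H3 to a nitrogen (one bond from C3), present at the end. Thermal terms were taken from the uncorrected potential.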